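What can be read off the drawing, before any calculation is asked? The reaction as drawn is `C[S:5]C.O=[N+]([O-])c1cccc([C:1](=[O:8])[O:9][OH:3])c1>>C[S:5](C)=[O:3].O=[N+]([O-])c1cccc([C:1]([OH:8])=[O:9])c1`. As drawn, from left to right, this step is an oxidation of a sulfide or thiophene at sulfur by a peracid. Partner A is `C[S:5]C`, which bears S5, and partner B is `[O:8]=[C:1]([O:9][OH:3])c1cccc([N+](=O)[O-])c1`, which bears C1, O3, H3, O8 and O9. S5 carries two methyl groups. O3 is the end of the peroxide unit: it carries H3 and is joined to O9. O9 sits on C1, and C1 also carries O8 as a carbonyl oxygen and stands on a benzene ring. That ring bears a nitro group meta to C1. Two bonds must form, S5-O3 and H3-O8, and two must break, O3-H3 and O3-O9. C1-O8 drops to a single bond and O9-C1 rises to a double bond.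

For what follows, by bond order is meant the Wiberg bond order in the IAO basis, by charge the IAO charge, at B3LYP-D3(BJ)/def2-SVP. The drawing alone leaves the timing and the height open.

From these structures the forecaster reasoned that S5 would attack O3 as a nucleophile along the axis of O3-O9. The forecaster argued that sulfur would donate willingly into the peroxide antibonding orbital. The nitro group was expected to make O3 more electrophilic. The forecaster reasoned that the shift of H3 to O8 in the same motion would keep the barrier down. The forecaster pictured H3 still essentially bonded to O3 at the saddle point, with O3-H3 only slightly stretched. The forecaster expected the contact between H3 and O8 to have tightened. A small stretch of the short O3-H3 bond would amount to a larger fraction of its change than the weak contact to O8, so O3-H3 should stand marginally further along than H3-O8.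

What does the saddle point look like? The optimised structure has 2.19 Å for S5-O3 and 1.73 Å for H3-O8 and 1.00 Å for O3-H3 and 1.79 Å for O3-O9 at the transition state. On the contact to O8, the forecast of 1.62 Å for H3-O8 is 0.11 Å shorter than the calculated value. The forecast of 1.03 Å for O3-H3 is 0.03 Å longer than the calculated value and counts as a hit. Against the start, the path opens with O3-O9 measuring 1.42 Å at the reactant end of the path and O3-H3 measuring 1.00 Å.

How far has each bond come in bond order? O3-O9 stands at 45% of its change in bond order at the transition state, and S5-O3 stands at 34% of its change in bond order. H3-O8 stands at 18% of its change in bond order, while O3-H3 stands at 0% of its change in bond order. On the two bonds at H3, the blind forecast that O3-H3 would be further along than H3-O8 at the transition state does not hold: H3-O8 is further along than O3-H3 at the transition state.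

What of the sequence? Along the path O3-H3 lags behind O3-O9, and along the path H3-O8 and O3-H3 change together. The path has a single stage. Where does the saddle point lie between the two ends? On average the four forming and breaking bonds stand at 24% of their change in bond order at the transition state, and the transition state is early.

Which partner gives electrons? Partner A has given up 0.42 e of charge at the transition state, and partner B has taken up 0.42 e of charge at the transition state.

Energies need a convention of their own: unless something else is named, an energy here is an electronic energy at ωB97M-V/def2-TZVP on geometries from B3LYP-D3(BJ)/def2-SVP in the gas phase, and a barrier is counted from the complex of the two partners. What does it cost to bend each partner into shape? The electronic distortion energy of partner A at B3LYP-D3(BJ)/def2-SVP in the gas phase, 0.5 kcal/mol, is smaller than that of partner B, 22.6 kcal/mol. Opposite that cost stands an electronic interaction energy of -21.8 kcal/mol between the two distorted partners at the transition state at B3LYP-D3(BJ)/def2-SVP in the gas phase.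

How high is the barrier, and how far does the answer depend on the method? With the saddle point and the minima on both sides kept as optimised at B3LYP-D3(BJ)/def2-SVP, the barrier in electronic energy above the complex of the two partners in the gas phase comes to 11.0 kcal/mol at B3LYP-D3(BJ)/def2-SVP, 19.0 kcal/mol at M06-2X/6-311+G(d,p), 19.8 kcal/mol at M06-2X/def2-TZVP, 19.3 kcal/mol at ωB97X-D/def2-SVP and 17.0 kcal/mol at ωB97M-V/def2-TZVP. The blind forecast of 11.0 kcal/mol for the barrier in electronic energy above the complex of the two partners at ωB97M-V/def2-TZVP//B3LYP-D3(BJ)/def2-SVP in the gas phase lies 6.0 kcal/mol under the calculated value.

Where does the step end? It ends with a -57.3 kcal/mol reaction energy in electronic energy between the minima at the two ends of the path at ωB97M-V/def2-TZVP//B3LYP-D3(BJ)/def2-SVP in the gas phase.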